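Good, let's begin with what you can read off the drawing, before any numbers. Take `[CH2:7]=[CH:2]B(OC)OC` first. At C2, on one side of its double bond, you find a boron atom carrying two methoxy groups, and at C7, on the other side, you find a plain methylene end with two hydrogens. Now take `[N-:1]=[N+:9]=[O:8]`, a chain of three atoms. N1 stands at one end with a negative formal charge, N9 stands in the middle with a positive formal charge, and O8 stands at the other end. Keep these labels in your head, because we will follow them all the way. Here is the whole step: `[N-:1]=[N+:9]=[O:8].COB(OC)[CH:2]=[CH2:7]>>COB(OC)[C@@H:2]1[N:1]=[N:9][O:8][CH2:7]1`. As drawn, from left to right, this step is a 1,3-dipolar cycloaddition of nitrous oxide to an alkene.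

Read the labels across the arrow and you find O8 joined to C7 and N1 joined to C2, so two new bonds form. C7-C2 drops to a single bond. O8-N9 drops to a single bond as well. The boron atom stays on C2, with both methoxy groups still in place. The drawn product holds a five-membered ring. Walk around it from C2 through N1, N9, O8 and C7 and you are back at C2. The two formal charges of the chain are gone in that drawing.

The drawing tells you what is joined to what. For the height of the path and the place of its top, you need the calculation. For the energies, unless something else is named, an energy here is an electronic energy at B3LYP-D3(BJ)/def2-SVP in the gas phase and a barrier is counted from the complex of the two partners. For the bonds, bond orders are Wiberg bond orders in the IAO basis and charges are IAO charges. The path has a single stage.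

Where does the transition state lie? In the calculation, 48% of the stretch of the path in which the bonds change lies before the transition state. And judged by O8-C7 and N1-C2? Early or late is judged here by the bond orders: on average the two forming bonds have come 42% of their way at the transition state (early under 40%, late over 60%), which makes it central; the place on the way, in per cent of the stretch, is a second measure.

How high is the transition state? The computed climb comes out as a 25.1 kcal/mol barrier above the complex of the two partners, in electronic energy at B3LYP-D3(BJ)/def2-SVP in the gas phase. Beside it stands a 28.9 kcal/mol barrier above the complex of the two partners, in electronic energy at ωB97M-V/def2-TZVP//B3LYP-D3(BJ)/def2-SVP in the gas phase.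

Now, how long are O8-C7 and N1-C2 around the top of the climb? 50% into the stretch of the path in which the bonds change, the electronic energy at B3LYP-D3(BJ)/def2-SVP in the gas phase stands at 25.0 kcal/mol above the complex of the two partners; O8-C7 is 2.00 Å long (bond order 0.40), N1-C2 is 2.04 Å long (0.43).

And on the other side of the top, how long are O8-C7 and N1-C2? 96% into that stretch the energy stands at 2.1 kcal/mol; O8-C7 is 1.54 Å long (bond order 0.86), N1-C2 is 1.60 Å long (0.89).

From the point at 96% of that stretch the energy has 4.5 kcal/mol yet to fall to the minimum at the product end of the path. The calculation gives a reaction energy of -2.4 kcal/mol between the minima at the two ends of the path, in electronic energy at B3LYP-D3(BJ)/def2-SVP in the gas phase.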